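`COC/[CH:9]=[S+:1]/[O-:2].C[C:7]#[C:8]c1ccoc1>>COC[C@H:9]1[S:1][O:2][C:8](c2ccoc2)=[C:7]1C`

`N#CC/[CH:9]=[S+:1]/[O-:2].C[C:7]#[C:8]c1ccoc1>>C[C:7]1=[C:8](c2ccoc2)[O:2][S:1][C@H:9]1CC#N`

One class holds both reactions shown: taken from left to right as drawn, either one is a 1,3-dipolar cycloaddition of a sulfine (a thiocarbonyl oxide) to an alkyne.

The single change between the two structures is the group on C9, a methoxymethyl group in the methoxymethyl member and a cyanomethyl group in the cyanomethyl member. The left-hand side of each reaction holds two molecules. One is the sulfine, with a double bond C9-S1, a positive formal charge on S1 and a negative formal charge on O2, which is bonded to S1. The other is the alkyne, with a triple bond C7-C8, a methyl group on C7 and a furan ring on C8. The right-hand side of each reaction holds one molecule, a five-membered ring of C9, S1, O2, C8 and C7. Two bonds form, C9-C7 and O2-C8, and neither is present on the left-hand side. C9-S1 drops to a single bond, the triple bond C7-C8 appears as a double bond, and the two formal charges are gone. The changed group stands on C9 on both sides, an atom whose bonds change: its methylene carbon is bonded directly to C9, and the methoxy or cyano end is attached to that methylene carbon.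

Both reaction energies are defined alike: the difference between the separate, relaxed molecules of the two sides, with the left-hand side subtracted; what is compared throughout is the electronic reaction energy at B3LYP-D3(BJ)/def2-SVP; the structures of reactants and products were optimised once, in the gas phase, and both media use them; reaction energies are ranked with their signs, the more negative being the lower, and not ranked at 1.0 kcal/mol or less apart.

The methoxymethyl member's reaction energy in the gas phase amounts to -62.7 kcal/mol, the cyanomethyl member's to -65.5 kcal/mol; the two differ by 2.8 kcal/mol, with the cyanomethyl member the lower.

The methoxymethyl member has a reaction energy of -60.3 kcal/mol in a conductor-like polarizable continuum model of toluene, the cyanomethyl member one of -62.6 kcal/mol; the cyanomethyl member's reaction energy is the lower of the two, by 2.3 kcal/mol.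

Run the cyanomethyl member's reaction forwards and the methoxymethyl member's backwards, on paper: the energy of that exchange is the cyanomethyl member's reaction energy less the methoxymethyl member's.

Putting the conductor-like model of toluene in place of the gas phase shifts the methoxymethyl member's reaction energy by +2.4 kcal/mol and the cyanomethyl member's by +2.9 kcal/mol; the difference between the two changes by 0.5 kcal/mol, from -2.8 kcal/mol to -2.3 kcal/mol.

In this class, where 566 pairs of 461 reactions are counted, signs aside, the median is 2.5 kcal/mol for a reaction energy's shift and 0.3 kcal/mol for a difference's change, and 0.5 kcal/mol bounds the change in eight pairs out of ten; of 435 pairs with a lower member in the gas phase, that member is still the lower in the conductor-like model of toluene in 422, the other one in none, and the call is too close in 13; that count includes this pair.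

On a further pair from this class, no correction is applied: the difference in the gas phase is taken over in the conductor-like model of toluene, and eight times out of ten that misses by 0.5 kcal/mol or less; the lower member stays the lower in 422 of 435 pairs that can be ranked; single reaction energies are shifted at least twice as much, 2.5 kcal/mol against 0.3 kcal/mol in the median; what is measured is the change of medium, not the error of the continuum model.

In this pair the difference changes by 0.5 kcal/mol, within the rule's 0.5 kcal/mol; and the cyanomethyl member keeps the lower reaction energy from the gas phase to the conductor-like model of toluene.

How often such an estimate holds was counted on some computed cases of the class; for further cases it may hold less often.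

The def2-SVP basis is too small for the bonds of oxidised sulfur. On the same geometries the more reliable ωB97M-V/def2-TZVP gives gas-phase reaction energies of -50.5 kcal/mol for the methoxymethyl member and -54.1 kcal/mol for the cyanomethyl member.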